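Look at the drawing: `CCC[C:3]1=[CH:2][CH2:11][CH2:1][CH:9]=[C:8]1C.Cl[C:4]#[CH:13]>>CCC[c:3]1[cH:2][cH:11][cH:1][cH:9][c:8]1C.Cl[CH:4]=[CH2:13]`. The step drawn here, read from left to right, is a transfer of two hydrogens from a cyclohexadiene to an alkyne, drawn as one step.

In the six-membered carbon ring of `CCC[C:3]1=[CH:2][CH2:11][CH2:1][CH:9]=[C:8]1C`, C11 and C1 are neighbouring methylene carbons joined by a single bond, and H11 sits on C11 and H1 on C1. Beside them stand two ring carbons that each bear one hydrogen: C2, bonded to C11, and C9, bonded to C1. C2 is double-bonded to C3, which carries the propyl group, and C9 is double-bonded to C8, which carries the methyl group. C3 and C8 are bonded to each other. The alkyne `[CH:13]#[C:4]Cl` has a triple bond C13-C4, with chlorine on C4 and one hydrogen on C13. In the same step, H11-C11 and C1-H1 break, H11 goes to C13 in the new bond H11-C13, and H1 goes to C4 in the new bond H1-C4. New in `CCC[c:3]1[cH:2][cH:11][cH:1][cH:9][c:8]1C` is a benzene ring, where C11 and C1 each now bear one hydrogen. In `[CH2:13]=[CH:4]Cl`, C13-C4 is a double bond, C4 bears chlorine and the former H1, and C13 bears the former H11 and its original hydrogen.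

The geometries come from B3LYP-D3(BJ)/def2-SVP; the barriers, electronic energies in the gas phase, count from the separated molecules. From B3LYP/def2-SVP to B3LYP-D3(BJ)/def2-SVP this step's barrier goes from 27.5 kcal/mol to 21.8 kcal/mol: by -5.7 kcal/mol. Computed alike, 46 steps of its class show a median move of -5.3 kcal/mol; eight of ten moves range from -6.9 kcal/mol to -4.4 kcal/mol: this step lies inside that span. For a next step of this class computed alike, add the class's median to its barrier at B3LYP/def2-SVP and allow 1.6 kcal/mol either way for the barrier at B3LYP-D3(BJ)/def2-SVP: of the steps counted, eight of ten or more bear that out. By themselves this step's two barriers differ by 5.7 kcal/mol; the median puts the sum at 22.2 kcal/mol, a distance of 0.4 kcal/mol: within the allowance. This step is one of the 46 steps counted. With the geometries unchanged, a better level, ωB97M-V/def2-TZVP, gives this step a barrier of 32.9 kcal/mol.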